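Take the step as drawn, and start with the groups around its reacting atoms: `CC(=O)OC[C:8]1=[C:4](C(F)(F)F)[CH2:2][N:9]=[N:1][CH2:7]1>>CC(=O)OC[C:8]([C:4](C(F)(F)F)=[CH2:2])=[CH2:7].[N:9]#[N:1]`. What sits there? C2 and C7 are the two ring carbons bonded to nitrogen, and each is a methylene group with two hydrogens. Next to C2 stands C4, which bears a trifluoromethyl group. Next to C7 stands C8, which bears a methylene group linked through oxygen to an acetyl group, and you can read that branch as an acetate ester. The step drawn here, read from left to right, is a retro-Diels-Alder loss of dinitrogen from a 3,6-dihydropyridazine to a diene.

What do you have on the left? One molecule, `CC(=O)OC[C:8]1=[C:4](C(F)(F)F)[CH2:2][N:9]=[N:1][CH2:7]1`, a six-membered ring that holds two adjacent nitrogens and one carbon-carbon double bond. The nitrogens are N1 and N9, joined by a double bond, and the carbon-carbon double bond is C4-C8. And on the right? Two molecules: dinitrogen, `[N:9]#[N:1]`, and the open-chain diene `[CH2:7]=[C:8](COC(C)=O)[C:4](=[CH2:2])C(F)(F)F`. Which bonds are gone? C2-N9 breaks and C7-N1 breaks, and neither nitrogen has a carbon partner on the right. Which bonds are new? No pair of atoms is bonded on the right that was unbonded on the left. What you find instead is a change of drawn order between atoms already bonded: C2-C4 rises to a double bond, C8-C7 rises to a double bond, and C4-C8 drops to a single bond. N1-N9, double on the left, is triple in dinitrogen. The chain of the diene runs C2, C4, C8, C7, with C2 and C7 at its two ends.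

Each reaction energy is taken between the separate, relaxed molecules of the two sides; both levels are run on one set of geometries, from B3LYP-D3(BJ)/def2-SVP; the energies are electronic, in the gas phase. This step's reaction energy reads -38.1 kcal/mol at M06-2X/def2-TZVP and -36.6 kcal/mol at ωB97M-V/def2-TZVP, a shift of +1.5 kcal/mol. Among the 345 steps counted for this class, the shift has its median at +1.1 kcal/mol; +0.6 kcal/mol to +1.8 kcal/mol holds eight of ten; this step, one of those counted, lies inside that span. Given a further step of the class, the reaction energy at ωB97M-V/def2-TZVP is estimated as the one at M06-2X/def2-TZVP plus 1.1 kcal/mol, with a margin of 0.7 kcal/mol (how far that span reaches from its median); it is the shift's spread that the margin measures: how near either level comes to the true value is another matter. For this step the rule yields -38.1 kcal/mol plus 1.1 kcal/mol, that is -37.0 kcal/mol; the value computed at ωB97M-V/def2-TZVP is -36.6 kcal/mol; the two values lie 0.4 kcal/mol apart, inside the margin.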